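Compound P, `c1c[c:4]([O:7]C)[c:5](-[c:1]2[c:3](cn([n:2]2)-c2ccccc2)[C@@H]2CC(=NN2C(c2ccncc2)=O)c2ccccc2)[cH:6]c1`, joins a benzene ring to a pyrazole ring by the single bond C5-C1. A phenyl group sits on the second pyrazole nitrogen, and C3 carries a five-membered ring holding two adjacent nitrogens. That ring bears a phenyl group on its carbon bonded by a double bond to nitrogen, and its other nitrogen bears a carbonyl group attached to a pyridine ring opposite the pyridine nitrogen. Compound Q, `c1nc2c([n:10][c:14]([n:15]2C2[CH2:9]CCC2)-[c:8]2[cH:11]ccc(C)[c:13]2Cl)cc1`, joins a benzene ring by the single bond C14-C8 to the imidazole ring of a fused bicycle, in which the imidazole shares an edge with a pyridine ring. The pyridine nitrogen sits one bond from the fusion carbon attached to N15, a cyclopentane ring is attached at N15, and a methyl group sits on the benzene carbon beside C13. In each the step is the passage of two linked aromatic rings through a common plane. Both axes tie a benzene ring to a five-membered ring containing two nitrogens. The origin of the energies and geometries is OrbMol v2, which is a neural network potential. The axis atoms of the five-membered rings differ: C1 stands between a nitrogen and a carbon, whereas C14 stands between two nitrogens. Around C5-C1 of compound P, C4 bears a methoxy group, C6 bears a hydrogen, C3 bears a branched alkyl carbon and N2 is bare. Going through the plane brings C4 of compound P past N2 and C6 past C3. At the top the twist of one ring against the other of compound P comes to 1°; it is about 55° at the outset and about 90° at the finish. Where C4 of compound P passes N2, the nearest approach is O7···N2 at 2.60 Å. Counting starts at the starting minimum, in gas-phase electronic energy. The crossing takes a barrier of 7.0 kcal/mol for compound P. Each barrier comes from one starting conformer only. Counted from the start, the final form of compound P is 1.0 kcal/mol higher. The potential mimics ωB97M-V with def2-TZVPD. Next to the axis of compound Q, C13 bears a chlorine, C11 bears a hydrogen, N15 bears a branched alkyl carbon and N10 is bare. At the top N15 of compound Q faces C11 and N10 faces C13. The twist of one ring against the other of compound Q moves from about 90° through 0° at the top to about 85°. On the edge where N15 of compound Q faces C11, the closest contact at the top is H9···H11 at 1.97 Å. The step here requires a barrier of 13.1 kcal/mol for compound Q. Each molecule has one computed transition state here, and others may exist. The end minus the start of compound Q is 0.3 kcal/mol, too little to call one the lower. From compound P to compound Q the barrier goes up by 6.1 kcal/mol. The two structures carry unlike ring systems and unlike groups beside their axes. These are different molecules, so a gap in barrier need not come from the axis alone.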